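What sits on and around the reacting atoms? In the hydroxy member, `C=[C:5](/[C:6](O)=[N:1]/O)[CH:9](C)C`, C5 carries a terminal methylene group, the isopropyl carbon C9 and the carbon C6. C6 is double-bonded to N1, and N1 bears a hydroxy group. The amino member, `C=[C:5](/[C:6](N)=[N:1]/O)[CH:9](C)C`, has the same skeleton.

Which bonds change? The products are `C=[C:5]=[C:6](O)[N:1](O)[CH:9](C)C` and `C=[C:5]=[C:6](N)[N:1](O)[CH:9](C)C`. C9-C5 breaks and C9-N1 forms. C6-C5 rises to a double bond, and C6-N1 drops to a single bond. The four atoms C9, C5, C6 and N1 make up a four-membered ring at the transition state.

What is changed, and where? Only the group on C6: hydroxy in one member, amino in the other. C6 gains and loses no neighbour. It stands between C5 and N1, the two atoms that exchange the isopropyl group.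

What would one expect from the structures alone? The forecaster pictured C9 at the transition state as partly positive, and it reasoned that the unit of C5, C6 and N1 would then carry extra negative charge. The amino group was expected to push electron density into that unit, which the forecaster judged unfavourable. The forecaster argued that the amino group should also stabilise its reactant through conjugation with the carbon-nitrogen double bond. The hydroxy group was expected to donate weakly and pull inductively, so that it should tolerate the charge. The forecaster thought that both effects would point one way and that the margin should stay limited, since the middle atom of such a unit was thought to carry little frontier density.

What convention do the energies obey? Here unless something else is named, an energy here is an electronic energy at B3LYP-D3/TZVP in the gas phase, and a barrier is counted from the reactant as the data set optimised it on its own. The energies are the RGD1 data set's own, at B3LYP-D3/TZVP; the set assigned each saddle point to its reaction with a trained classifier and reports no path followed from any of them at a DFT level; bond orders and charges are ours, at B3LYP-D3(BJ)/def2-SVP on the data set's geometries.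

What does the change do to the barrier? The calculation gives this difference: the barrier in electronic energy at B3LYP-D3/TZVP in the gas phase (above the reactant as the data set optimised it on its own) of the hydroxy member lies 3.9 kcal/mol below that of the amino member. On which member: the blind forecast that the hydroxy member would have the lower barrier holds: the barrier in electronic energy at B3LYP-D3/TZVP in the gas phase (above the reactant as the data set optimised it on its own) for the hydroxy member, 88.7 kcal/mol, is lower than that for the amino member, 92.6 kcal/mol. On the size of the gap: the blind forecast of 2.0 kcal/mol for the gap by which the hydroxy member would lie below the other, both barriers taken in electronic energy at B3LYP-D3/TZVP in the gas phase (above the reactant as the data set optimised it on its own), came out 1.9 kcal/mol too small, which counts as a hit.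

How do the two saddle points look? For what comes next, charges are IAO charges and bond orders are Wiberg bond orders in the IAO basis, at B3LYP-D3(BJ)/def2-SVP on the data set's geometries. On the breaking and the forming bond, at the transition state of the hydroxy member, C9-C5 is further along than C9-N1, and C9-C5 is further along than C9-N1 at the transition state of the amino member. On the position of the saddle point, the transition state is central in both members. Side by side, the two members are about the same in the C9-N1 distance, the C9-C5 distance, the charge on C9 and the charge on N1, all at the transition state.

What differs at C5, the atom that the isopropyl group leaves? According to the calculation, the charge on C5 at the transition state of the amino member, -0.21 e, is more negative than that at the transition state of the hydroxy member, -0.17 e.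

What does the product side cost? The calculation finds that the reaction energy in electronic energy at B3LYP-D3/TZVP in the gas phase (between the molecules of the two sides, each as the data set optimised it on its own) for the amino member, 37.0 kcal/mol, is higher than that for the hydroxy member, 32.2 kcal/mol.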